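Student: How high is the barrier when these two molecules join through a ring of four atoms, and what does the transition state look like?

Tutor: Let me begin with what a forecaster thought on seeing only the structures. The forecaster pictured the acetyl group moving from oxygen to nitrogen while the hydroxyl oxygen moves onto the imine carbon. The forecaster reasoned that a transfer through four centres has to give up a strong carbon-oxygen single bond, and it reasoned that the new bonds would repay only part of that cost. The forecaster thought that the nitrogen lone pair would be a decent nucleophile toward the carbonyl carbon, and that the hydroxyl group on the imine carbon would ease the climb somewhat. The forecaster held that the cost of the tight ring would outweigh this help, so a demanding barrier was expected.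

On geometry, the forecaster judged that the old bond from the carbonyl carbon to the hydroxyl oxygen would be stretched beyond a normal single bond yet still partly intact. The new bond from that oxygen to the imine carbon was expected to be the longer of the two, since the forecaster thought that the attack of the oxygen would trail its departure. The forecaster argued that the breaking and the forming bond would both be about midway, and it reasoned that the new amide would offset part of what the old bond gave. From this the forecaster concluded that the transition state would be central.

Now the structures themselves, with names and labels. In the calculation, partner A is `C[C:1](=O)[OH:6]`, which bears C1 and O6, and partner B is `[H]/[N:4]=[CH:2]\O`, which bears C2 and N4. The whole change is `[H]/[N:4]=[CH:2]\O.C[C:1](=O)[OH:6]>>C[C:1](=O)[NH:4][CH:2](O)[OH:6]`. The bond N4-C1 forms, the bond C2-O6 forms, and the bond C1-O6 breaks. The atoms N4, C1, O6 and C2 make up the ring of four.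

What does the saddle point look like? The calculation gives 1.64 Å for N4-C1 and 2.02 Å for C2-O6 and 1.77 Å for C1-O6 at the transition state. To say how far each bond has come we need a convention: the charges are IAO charges and the bond orders are of Wiberg's kind, in the IAO basis. On that scale, N4-C1 stands at 57% of its change in bond order at the transition state, and C1-O6 stands at 55% of its change in bond order. For the remaining bond, C2-O6 stands at 31% of its change in bond order. Over the ring as a whole, the three forming and breaking bonds have made 48% of their change in bond order on average.

Now the energy, and again a convention comes with it: barriers are counted from the complex of the two partners; unless something else is named they are given in electronic energy, in the gas phase, at B3LYP-D3(BJ)/def2-SVP. The calculation gives a barrier of 51.9 kcal/mol in electronic energy above the complex of the two partners at B3LYP-D3(BJ)/def2-SVP in the gas phase.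

That leaves the verdicts, guess by guess. On the height of the climb, the blind forecast of 36.0 kcal/mol for the barrier in electronic energy above the complex of the two partners at B3LYP-D3(BJ)/def2-SVP in the gas phase came out 15.9 kcal/mol too low. On the oxygen's new bond, the blind forecast of 1.95 Å for C2-O6 at the transition state came out 0.07 Å too short, which counts as a hit. On its old bond, the forecast of 1.85 Å for C1-O6 came out 0.08 Å too long, which counts as a hit. On where the saddle point lies along the path, the blind forecast that the transition state would be central holds: the transition state is central.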